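`C/[N:2]=[CH:5]/[C:7]([N+](=O)[O-])=[CH:8]\[O:4][C:1](C)=O>>C[N:2](/[CH:5]=[C:7](/[N+](=O)[O-])[CH:8]=[O:4])[C:1](C)=O`

`C/[N:2]=[CH:5]/[C:7](C(F)F)=[CH:8]\[O:4][C:1](C)=O>>C[N:2](/[CH:5]=[C:7](/C(F)F)[CH:8]=[O:4])[C:1](C)=O`

As drawn, from left to right, either reaction is a 1,5-shift of an acyl group from oxygen to nitrogen.

The single change between the two structures is the group on C7: a nitro group in the nitro member, a difluoromethyl group in the difluoromethyl member. Every other atom is the same in both. Each reactant is an open chain of five atoms, N2, C5, C7, C8 and O4, with a methyl group on N2 and an acetyl group on O4, whose carbonyl carbon is C1. N2 is doubly bonded to C5 and C7 is doubly bonded to C8, an imine joined to an enol ester. In both members N2-C1 forms and O4-C1 breaks, and the acetyl group passes from the oxygen end of the chain to the nitrogen end. In the same step C5-C7 and C8-O4 rise to double bonds, while N2-C5 and C7-C8 drop to single bonds. The changed group stands on neither atom of a bond that forms or breaks: C7 is the middle atom of the chain, two bonds from N2 and two bonds from O4. Each product is an amide: N2 carries the acetyl group and the methyl group, C5 is doubly bonded to C7, and C8 with O4 makes up an aldehyde group on C7.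

Either member's barrier starts from the reactant at its lowest located minimum; the energies at both levels rest on the geometries optimised at B3LYP-D3(BJ)/def2-SVP; gaps of 1.0 kcal/mol or less are left uncalled; the kind of energy and the medium stay the same throughout: electronic energy, in the gas phase. The nitro member comes to a barrier of 5.0 kcal/mol at B3LYP-D3(BJ)/def2-SVP, the difluoromethyl member to one of 12.1 kcal/mol, a gap of 7.1 kcal/mol with the nitro member as the lower. At ωB97M-V/def2-TZVP one finds a barrier of 7.9 kcal/mol for the nitro member and of 13.8 kcal/mol for the difluoromethyl member: the two lie 5.9 kcal/mol apart, and the nitro member has the lower barrier. The barriers move by +2.9 kcal/mol for the nitro member and by +1.7 kcal/mol for the difluoromethyl member between B3LYP-D3(BJ)/def2-SVP and ωB97M-V/def2-TZVP; the gap between the two, counted as the difluoromethyl member's barrier less the nitro member's, changes from +7.1 kcal/mol to +5.9 kcal/mol, by 1.2 kcal/mol. Taking the counted pairs of the class together, 151 pairs of 137 reactions, the sizes of the moves have these medians: 2.8 kcal/mol for a barrier, 0.5 kcal/mol for a gap; for eight of ten gaps the move is 1.2 kcal/mol or less; 92 of the pairs have a gap that is called at B3LYP-D3(BJ)/def2-SVP: at ωB97M-V/def2-TZVP the order is kept in 84 of these, turned round in none and too close to call in 8; this pair is one of those counted. When a further pair of the class is taken up, the gap at B3LYP-D3(BJ)/def2-SVP carries over to ωB97M-V/def2-TZVP as it is, within 1.2 kcal/mol in eight cases of ten; the barriers themselves move at least twice as far: 2.8 kcal/mol in the median against 0.5 kcal/mol; these numbers are on the change of level alone, not on how true either level is. For this pair the gap's move is 1.2 kcal/mol: within the 1.2 kcal/mol that covers eight cases of ten; the nitro member has the lower barrier at B3LYP-D3(BJ)/def2-SVP and at ωB97M-V/def2-TZVP alike: the order holds.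

How often such an estimate holds was counted on some computed cases of the class; for further cases it may hold less often.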